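Bonds first, and here is the step: `[CoH:4]<-1(<-[C-]#[O+])(<-[P:3](c2ccccc2)(c2ccccc2)c2ccccc2)(<-[CH:1](=[CH2:5]1)[C@@]12CCCC[C@H]2C(=C)C(=O)OC1)<-[C-:2]#[O+]>>[Co:4](<-[P:3](c1ccccc1)(c1ccccc1)c1ccccc1)(<-[C-:2]#[O+])(<-[C-]#[O+])[CH2:5][CH2:1][C@@]12CCCC[C@H]2C(C(=O)OC1)=C`. C1-H4 forms while Co4-H4 and Co4-C1 turn into an agostic contact. In kind, the step is an insertion of an alkene into a cobalt-hydrogen bond that gives the linear alkyl. C5 keeps its hold on Co4 throughout and ends as the alkyl carbon.

Now the metal. The ligands on Co4 at the start include triphenylphosphine and two carbon monoxide ligands. Besides those, Co4 carries H4 as a hydride and holds the alkene C1-C5 side-on. C1 carries the fusion carbon of a cyclohexane and a lactone ring, and that lactone has its own methylene alkene beside the carbonyl. The origin of energies and geometries is OrbMol v2 (a neural network potential); OrbMol v2 imitates ωB97M-V/def2-TZVPD, and a small network taught at this level on like steps corrected geometries and energies alike.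

The drawing leaves a few things open, so here are my questions. Does the lactone alkene get a turn at the metal? No other reactive group of the molecule was tried. Only this one step of the cycle was calculated. Do other ligand arrangements enter? One arrangement of the ligands was computed. Which spin state applies? All three points were calculated as singlets. Where does the phosphine sit relative to the hydride? At the start P3 stands beside H4 on Co4, and at the end it still stands beside H4. How does the alkene lie as the hydride starts to move? At the start the alkene lies across the line from Co4 to H4, and at the transition state it is still partly turned. Does the metal let go of the new carbon-hydrogen pair? Though it is not drawn, at the end H4 and C1 are still held by Co4, an agostic contact.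

On to the shape at the three points, taking the hydrogen first. Co4-H4 passes from 1.47 Å through 1.49 Å at the top of the barrier to 1.79 Å. At the top of the barrier C1-H4 is 1.63 Å, in the final form 1.16 Å. Next come the carbons. In the starting form Co4-C1 is 2.09 Å, at the top of the barrier 2.09 Å, in the final form 2.23 Å. At the top of the barrier Co4-C5 is 2.04 Å, in the final form 1.96 Å. At the top of the barrier C1-C5 measures 1.42 Å; it is 1.40 Å in the starting form and 1.50 Å in the final form. The angles at the saddle point complete the picture of the moving hydrogen. At the top of the barrier the angle C5-Co4-H4 comes to 82°, and at the top of the barrier the angle Co4-H4-C1 comes to 84°. Over on the carbonyl ligand, Co4-C2 is 1.81 Å in the starting form, 1.77 Å at the top of the barrier and 1.77 Å in the final form.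

Last, the energies. The measure is gas-phase electronic energy, from the first minimum. The path passes through a saddle point 8.6 kcal/mol above the start. A single initial conformer lies behind the barrier. The end lies at -0.6 kcal/mol against the start, which counts as level. Electronic energies hold no zero-point energy, and a hydrogen moves in this step. The drawing fixed which carbon ends on cobalt, and the calculation did not choose it.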